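`C/[N+:4]([CH2-:5])=[CH:3]/C#N.CN(C)C(=O)[CH:6]=[CH2:1]`

Which bonds have to be made and broken, and between which of the labelled atoms C1, C3, C5 and C6, in `C/[N+:4]([CH2-:5])=[CH:3]/C#N.CN(C)C(=O)[CH:6]=[CH2:1]>>CN(C)C(=O)[C@@H:6]1[CH2:5][N:4](C)[C@@H:3](C#N)[CH2:1]1`?

The step drawn here, read from left to right, is a 1,3-dipolar cycloaddition of an azomethine ylide to an alkene.

C3-C1 and C5-C6 are the two bonds that form. C1-C6, the double bond of the alkene, drops to a single bond, and so does C3-N4, the double bond of the ylide. The list of bonds that break stays empty.

What does the ylide carry at its reacting atoms? The ylide, `[CH2-:5]/[N+:4](C)=[CH:3]\C#N`, has a chain of three atoms: C3, N4 and C5. N4 stands in the middle of that chain, bears a methyl group and the formal positive charge, and has a double bond to C3. C5 is a methylene end with the formal negative charge. C3 bears one hydrogen and the cyano group.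

What does the alkene carry? In `[CH2:1]=[CH:6]C(=O)N(C)C`, C1 is a methylene end with two hydrogens. C6 bears one hydrogen and the dimethylamide group, attached through its carbonyl carbon.

Which end is joined to which? C3, the end of the ylide with the cyano group, is joined to C1, the methylene end of the alkene. C5, the methylene end of the ylide, is joined to C6, the carbon with the dimethylamide group.

What is new in the product, `CN(C)C(=O)[C@H:6]1[CH2:1][C@H:3](C#N)[N:4](C)[CH2:5]1`? It has a five-membered ring with N4 as its one nitrogen. N4 now carries no formal charge, and C3 and C6 are stereocentres.

What shape does the transition state have? It is endo, and the amide's carbonyl group is s-cis to the reacting double bond C1-C6.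

Both barriers are electronic energies in the gas phase, counted from the complex of the two partners, on geometries from B3LYP-D3(BJ)/def2-SVP. The two molecules first bind to a complex that lies 10.4 kcal/mol below them at M06-2X/def2-TZVP; the saddle point lies above that complex and 5.5 kcal/mol below the separated molecules: hence the barriers here count from the complex.

-0.3 kcal/mol: by so much this step's barrier moves from M06-2X/def2-TZVP, 4.9 kcal/mol, to ωB97M-V/def2-TZVP, 4.6 kcal/mol. Over 308 steps of the class, computed alike, that change has a median of -0.3 kcal/mol; its middle eight tenths run from -0.6 kcal/mol to +0.2 kcal/mol: this step lies inside that span. The class's median move, -0.3 kcal/mol, is small: what counts on a next step of this class computed alike is the allowance: the barrier at M06-2X/def2-TZVP with the median added came within 0.5 kcal/mol of the barrier at ωB97M-V/def2-TZVP in eight of ten or more of these steps. For this step the sum is 4.6 kcal/mol and the barrier at ωB97M-V/def2-TZVP 4.6 kcal/mol: 0.0 kcal/mol apart, within the allowance; with nothing added the two barriers lie 0.3 kcal/mol apart; this step is one of the 308 steps counted.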